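I start with what the forecaster could see. It had the two drawn structures, the list of bonds that change, the shape of the ring and the method. It had no energy, no length and no bond order from the calculation.

The reactant is `CC(C)(C)[C:7]([N:5](C)[CH2:8][CH:3]=[CH2:2])=[CH2:4]`. N5 carries a methyl group, an allyl group through C8, and the carbon C7. C7 also bears the tert-butyl group and the methylene end C4. The product is `CC(C)(C)/[C:7](=[N:5]/C)[CH2:4][CH2:2][CH:3]=[CH2:8]`. I read off the changes. C4-C2 forms. N5-C8 breaks. C7-N5 rises to a double bond. C8-C3 rises to a double bond. C4-C7 drops to a single bond. C3-C2 drops to a single bond. The reacting atoms C4, C7, N5, C8, C3 and C2 close a ring of six atoms at the transition state, and the shape asked about is the boat.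

Now the forecast. The forecaster reasoned that the product would be considerably more stable than the reactant. It reasoned that a carbon-nitrogen double bond and a carbon-carbon single bond would replace a carbon-carbon double bond and a carbon-nitrogen single bond. From that driving force it expected an early transition state. N5-C8 should then be only somewhat stretched, and C4-C2 should still be long. The forecaster thought that the nitrogen lone pair would support the departing allyl fragment, so it expected the breaking bond to be somewhat more advanced than the forming one. For the barrier, the forecaster argued that a neutral shift of this kind would already be demanding, since the lone pair was thought to be partly spent in conjugation with C4-C7 and a strong bond would have to break. It expected the boat to cost extra over a chair, and it expected the tert-butyl group to add to the cost.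

I turn to the calculation, geometry before energy. I take the new bond at the saddle point. The optimised structure has C4-C2 measuring 2.40 Å at the transition state. On that distance, the forecast of 2.30 Å for C4-C2 came out 0.10 Å too short, which counts as a hit. For scale, the path ends with C4-C2 measuring 1.55 Å at the product end of the path.

Next the bond to nitrogen. It starts with N5-C8 measuring 1.45 Å at the reactant end of the path. The saddle point shows N5-C8 measuring 2.15 Å at the transition state. The forecast of 1.95 Å for N5-C8 came out 0.20 Å too short.

How far have the two bonds come? I need a definition for that: charges are IAO charges and bond orders are Wiberg bond orders in the IAO basis, at B3LYP-D3(BJ)/def2-SVP. In these terms C4-C2 has made 31% of its change in bond order at the transition state, and N5-C8 has made 61% of its change in bond order. I commit to the mean as my gauge: the two forming and breaking bonds have made 46% of their change in bond order on average. Where the saddle point sits on the path: the blind forecast that the transition state would be early does not hold: the transition state is central.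

The energy remains. I fix the convention once: barriers are counted from the reactant at its lowest located minimum; unless something else is named they are given in enthalpy, in the gas phase, at ωB97M-V/def2-TZVP//B3LYP-D3(BJ)/def2-SVP. Across the whole step the calculation finds a -13.3 kcal/mol reaction energy in enthalpy between the separate, relaxed molecules of the two sides at ωB97M-V/def2-TZVP//B3LYP-D3(BJ)/def2-SVP in the gas phase. The climb to the boat comes out as a barrier of 41.3 kcal/mol in enthalpy above the reactant at its lowest located minimum at ωB97M-V/def2-TZVP//B3LYP-D3(BJ)/def2-SVP in the gas phase. As for the height, the blind forecast of 34.0 kcal/mol for the barrier in enthalpy above the reactant at its lowest located minimum at ωB97M-V/def2-TZVP//B3LYP-D3(BJ)/def2-SVP in the gas phase came out 7.3 kcal/mol too low.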